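A: Here is the step: `N#Cc1cccc([C:8]#[N+:7][N-:4][C:2](c2ccccc2)=[O:3])c1>>N#Cc1cccc(-[c:8]2[n:7][n:4][c:2](-c3ccccc3)[o:3]2)c1`. C8 carries a benzene ring with a cyano group in the meta position, and C2 carries a plain phenyl ring.

B: And what stands next to those two carbons?

A: C8 is triply bonded to N7, which bears the positive charge. N4 bears the negative charge and links N7 to C2. O3 is the carbonyl oxygen on C2.

B: Which bonds have to change, going by the drawing?

A: C8-O3 forms. C2-O3 drops to a single bond, C8-N7 drops to a double bond, and N4-C2 gains double-bond character. The product carries a five-membered ring with two nitrogens and one oxygen.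

The step drawn here, read from left to right, is a ring closure of an N-acyl nitrile imine to a 1,3,4-oxadiazole.

B: Two questions, then. How high is the barrier at the level of the geometry, and how far does that number differ from level to level?

A: The saddle point and the minima on both sides were optimised at B3LYP-D3(BJ)/def2-SVP, and each other level here is a single point on those geometries. The level is B3LYP-D3(BJ)/def2-SVP in the gas phase and the energies are given in electronic energy, unless something else is named; a barrier is counted from the reactant at its lowest located minimum. The calculation finds a 6.3 kcal/mol barrier in electronic energy above the reactant at its lowest located minimum at B3LYP-D3(BJ)/def2-SVP in the gas phase. For the reaction energy it has a -33.6 kcal/mol reaction energy in electronic energy between the separate, relaxed molecules of the two sides at B3LYP-D3(BJ)/def2-SVP in the gas phase.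

B: What comes out with the dispersion term removed?

A: That single point gives a 7.5 kcal/mol barrier in electronic energy above the reactant at its lowest located minimum at B3LYP/def2-SVP//B3LYP-D3(BJ)/def2-SVP in the gas phase. The two sides of the step are separated by a -32.6 kcal/mol reaction energy in electronic energy between the separate, relaxed molecules of the two sides at B3LYP/def2-SVP//B3LYP-D3(BJ)/def2-SVP in the gas phase. At B3LYP-D3(BJ)/def2-SVP, in electronic energy, the D3(BJ) dispersion term lowers the barrier, counted from the reactant at its lowest located minimum, by 1.2 kcal/mol.

B: Now keep the dispersion term and change the basis set.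

A: Here the saddle point stands at a 4.5 kcal/mol barrier in electronic energy above the reactant at its lowest located minimum at B3LYP-D3(BJ)/6-31G(d)//B3LYP-D3(BJ)/def2-SVP in the gas phase. The ring closure comes with a -37.1 kcal/mol reaction energy in electronic energy between the separate, relaxed molecules of the two sides at B3LYP-D3(BJ)/6-31G(d)//B3LYP-D3(BJ)/def2-SVP in the gas phase. Set against B3LYP-D3(BJ)/def2-SVP, B3LYP-D3(BJ)/6-31G(d)//B3LYP-D3(BJ)/def2-SVP lowers the barrier, counted from the reactant at its lowest located minimum, by 1.8 kcal/mol, both in electronic energy in the gas phase.

B: And another functional on that same basis set?

A: This single point yields a 6.8 kcal/mol barrier in electronic energy above the reactant at its lowest located minimum at M06-2X/6-31G(d)//B3LYP-D3(BJ)/def2-SVP in the gas phase. Its counterpart for the whole step is a -43.0 kcal/mol reaction energy in electronic energy between the separate, relaxed molecules of the two sides at M06-2X/6-31G(d)//B3LYP-D3(BJ)/def2-SVP in the gas phase. Set against B3LYP-D3(BJ)/def2-SVP, M06-2X/6-31G(d)//B3LYP-D3(BJ)/def2-SVP moves the barrier, counted from the reactant at its lowest located minimum, by 0.5 kcal/mol, which counts as about the same, both in electronic energy in the gas phase.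

B: One level remains, with a functional and a basis set of its own. What does it give?

A: The calculation arrives at a 6.4 kcal/mol barrier in electronic energy above the reactant at its lowest located minimum at ωB97X-D/6-311+G(d,p)//B3LYP-D3(BJ)/def2-SVP in the gas phase. The step itself has a -38.6 kcal/mol reaction energy in electronic energy between the separate, relaxed molecules of the two sides at ωB97X-D/6-311+G(d,p)//B3LYP-D3(BJ)/def2-SVP in the gas phase. Set against B3LYP-D3(BJ)/def2-SVP, ωB97X-D/6-311+G(d,p)//B3LYP-D3(BJ)/def2-SVP moves the barrier, counted from the reactant at its lowest located minimum, by 0.1 kcal/mol, which counts as about the same, both in electronic energy in the gas phase.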